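`C1OC[C@@H:1]([CH2:9][OH:6])[CH2:5]1`

Which bonds among the named atoms H5, H6, C1, C5, C9 and O6 have to be made and broken? The reaction as drawn is `C1OC[C@@H:1]([CH2:9][OH:6])[CH2:5]1>>C1OC[CH:1]=[CH:5]1.[H][H].[O:6]=[CH2:9]`. A hydrogen-hydrogen bond forms, a carbon-carbon bond breaks, a carbon-hydrogen bond breaks, a hydrogen-oxygen bond breaks, a carbon-carbon single bond becomes a double bond and a carbon-oxygen single bond becomes a double bond: this step and the other members of its class, steps that start from one molecule, taken from two public data sets and computed anew, share this pattern of bonds. Membership goes by the changing bonds and by which of them share an atom, not by what else the molecule bears; the largest member has 8 non-hydrogen atoms.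

What is the starting molecule? It is `[OH:6][CH2:9][C@H:1]1[CH2:5]COC1`, a tetrahydrofuran: a saturated five-membered ring of one oxygen and four carbons. C1 is a ring carbon with one hydrogen of its own, and it carries a hydroxymethyl group made up of C9, O6 and H6, with two further hydrogens on C9. C5 is the ring neighbour of C1, a methylene carbon, and H5 is one of its two hydrogens.

Where does the new bond come from? H6 stands on O6 and H5 stands on C5. H6-H5 forms, and O6-H6 and C5-H5 break.

What holds the side chain to the ring? That is the single bond C9-C1, and it breaks.

What comes out? Three molecules do. In `[CH:1]1=[CH:5]COC1`, C1-C5 rises to a double bond, and C1 and C5 bear one hydrogen each. In `[CH2:9]=[O:6]`, formaldehyde, O6-C9 rises to a double bond. The third is `[H][H]`, molecular hydrogen.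

What shape do the reacting atoms take? At the saddle point they form a ring of six atoms: O6, H6, H5, C5, C1 and C9.

Barriers from the minimum at the reactant end of the path, in electronic energy, in the gas phase, on geometries optimised at B3LYP-D3(BJ)/def2-SVP. This step's barrier reads 83.1 kcal/mol at B3LYP/def2-SVP and 81.2 kcal/mol at B3LYP-D3(BJ)/def2-SVP, a move by -1.9 kcal/mol. Of its class 42 steps are computed alike: for them that move has a median of -1.5 kcal/mol, and eight of ten lie between -1.9 kcal/mol and -1.1 kcal/mol: this step lies at the lower edge of that span. The barrier at B3LYP/def2-SVP with the class's median added came within 0.4 kcal/mol of the barrier at B3LYP-D3(BJ)/def2-SVP in eight of ten or more of these steps: allow for as much on a next step of the class. This step itself: 83.1 kcal/mol at B3LYP/def2-SVP against 81.2 kcal/mol at B3LYP-D3(BJ)/def2-SVP, 1.9 kcal/mol apart; with the median added 81.6 kcal/mol, 0.4 kcal/mol apart: within the allowance. This step is one of the 42 steps counted. With the geometries unchanged, a better level, ωB97M-V/def2-TZVP, gives this step a barrier of 90.7 kcal/mol.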